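`COC(=O)C[N+:1](=[CH2:9])[O-:7].C1C[CH:5]=[CH:2]1`

Notes on this one, for later.

Two bonds have to be made, C9-C2 and O7-C5, in this reaction: `COC(=O)C[N+:1](=[CH2:9])[O-:7].C1C[CH:5]=[CH:2]1>>COC(=O)C[N:1]1[CH2:9][C@H:2]2CC[C@H:5]2[O:7]1`. As drawn, from left to right, this step is a 1,3-dipolar cycloaddition of a nitrone to an alkene. Nothing in the drawing gets cut outright. C9-N1 drops to a single bond, and C2-C5 drops to a single bond. N1-O7 is drawn single on both sides.

Read the left side atom by atom. N1 carries the formal plus charge and has three neighbours: C9, a methylene end tied to it by the double bond; O7, which carries the formal minus charge; and a methylene that leads to the methyl ester group. N1 is the middle atom of the dipole, with C9 and O7 as its two ends. The partner is `[CH:5]1=[CH:2]CC1`, a four-membered ring with the double bond between C2 and C5 and two methylene groups closing the ring. C9 has to reach C2, and O7 has to reach C5.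

On the right, N1, C9, C2, C5 and O7 make a ring of five atoms, and that ring shares C2-C5 with the four-membered ring. The formal charges are gone from N1 and O7, the ester arm still hangs on N1, and C2 and C5 are now stereocentres, each with one hydrogen.

In the transition state the reacting atoms form a ring of five atoms, and it is the exo form.

Now the path. For everything below, the level is B3LYP-D3(BJ)/def2-SVP in the gas phase, the energies are given in electronic energy and a barrier is counted from the complex of the two partners, unless something else is named. Also, by bond order is meant the Wiberg bond order in the IAO basis.

Two contacts to watch, C9-C2 and O7-C5: once 1% of the stretch of the path in which the bonds change lies behind, the electronic energy at B3LYP-D3(BJ)/def2-SVP in the gas phase has come to 2.6 kcal/mol above the complex of the two partners; C9-C2 measures 2.76 Å (bond order 0.06), O7-C5 measures 2.57 Å (0.06).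

Where does the transition state lie? The transition state is reached at 42% of the stretch of the path in which the bonds change.

How high does it stand? The calculation gives a barrier that comes to 9.6 kcal/mol in electronic energy above the complex of the two partners at B3LYP-D3(BJ)/def2-SVP in the gas phase. Beside it goes a barrier that comes to 12.8 kcal/mol in electronic energy above the complex of the two partners at ωB97M-V/def2-TZVP//B3LYP-D3(BJ)/def2-SVP in the gas phase. The path runs in one stage.

Is the transition state early or late? Early or late is judged here by the bond orders: on average the two forming bonds have come 34% of their way at the transition state (early under 40%, late over 60%), which makes it early; the place on the way, in per cent of the stretch, is a second measure.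

Back to C9-C2 and O7-C5: once 51% of the stretch of the path in which the bonds change lies behind, the electronic energy at B3LYP-D3(BJ)/def2-SVP in the gas phase has come to 8.6 kcal/mol above the complex of the two partners; C9-C2 measures 2.09 Å (bond order 0.50), O7-C5 measures 2.11 Å (0.40).

At 51% of that stretch the path is not yet at its end: the energy there lies 43.2 kcal/mol above the minimum at the product end of the path. In the calculation the step as drawn has a reaction energy of -34.6 kcal/mol in electronic energy between the minima at the two ends of the path at B3LYP-D3(BJ)/def2-SVP in the gas phase.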